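Begin, all of you, with the ring of atoms in which the bonds change, and read it off the reaction as drawn: `Br/[CH:6]=[CH:3]/[CH:4]=[CH2:5].CO[C:7]1=[CH:1]CCC1=O>>CO[C@@:7]12C(=O)CC[C@@H:1]1[C@@H:6](Br)[CH:3]=[CH:4][CH2:5]2`. How many atoms stand in that ring at the saddle point? Six: C5, C4, C3 and C6 of `[CH2:5]=[CH:4]/[CH:3]=[CH:6]/Br`, with C7 and C1 of `CO[C:7]1=[CH:1]CCC1=O`. Which bonds are new? C5-C7 forms, and C6-C1 forms. And the bonds already there? C7-C1 drops to a single bond, C3-C6 drops to a single bond, C5-C4 drops to a single bond, and C4-C3 rises to a double bond. You will find the bromine atom on C6 in the product and the methoxy group on C7. This saddle point is exo. As drawn, from left to right, this step is a Diels-Alder reaction.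

The saddle point and the minima on both sides were optimised at B3LYP-D3(BJ)/def2-SVP, and every other level you meet today is a single point on those geometries. So what is open? How high is the barrier, and how far does its number differ from level to level? The level is B3LYP-D3(BJ)/def2-SVP in the gas phase, the energies are given in electronic energy and a barrier is counted from the separated molecules, unless something else is named.

For this step, the calculation arrives at a barrier of 13.2 kcal/mol above the separated molecules, in electronic energy at B3LYP-D3(BJ)/def2-SVP in the gas phase. Now take the single points one by one, and begin with a barrier of 26.1 kcal/mol above the separated molecules, in electronic energy at B3LYP/6-31G(d)//B3LYP-D3(BJ)/def2-SVP in the gas phase. Next in line stands a barrier of 13.3 kcal/mol above the separated molecules, in electronic energy at B3LYP-D3(BJ)/6-31G(d)//B3LYP-D3(BJ)/def2-SVP in the gas phase. Change the functional and keep the basis set, and you have a barrier of 17.1 kcal/mol above the separated molecules, in electronic energy at M06-2X/6-31G(d)//B3LYP-D3(BJ)/def2-SVP in the gas phase. Keep that functional and change the basis set: now you read a barrier of 20.9 kcal/mol above the separated molecules, in electronic energy at M06-2X/def2-TZVP//B3LYP-D3(BJ)/def2-SVP in the gas phase. One further functional brings a barrier of 11.8 kcal/mol above the separated molecules, in electronic energy at PBE0-D3(BJ)/def2-SVP//B3LYP-D3(BJ)/def2-SVP in the gas phase.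

What about the two ends of the step? Here the geometry's own level gives a -38.7 kcal/mol reaction energy between the separate, relaxed molecules of the two sides, in electronic energy at B3LYP-D3(BJ)/def2-SVP in the gas phase. Take the single points in the order you know, and you start from a -27.0 kcal/mol reaction energy between the separate, relaxed molecules of the two sides, in electronic energy at B3LYP/6-31G(d)//B3LYP-D3(BJ)/def2-SVP in the gas phase. Then comes a -39.0 kcal/mol reaction energy between the separate, relaxed molecules of the two sides, in electronic energy at B3LYP-D3(BJ)/6-31G(d)//B3LYP-D3(BJ)/def2-SVP in the gas phase. The next entry is a -44.4 kcal/mol reaction energy between the separate, relaxed molecules of the two sides, in electronic energy at M06-2X/6-31G(d)//B3LYP-D3(BJ)/def2-SVP in the gas phase. After it you meet a -37.3 kcal/mol reaction energy between the separate, relaxed molecules of the two sides, in electronic energy at M06-2X/def2-TZVP//B3LYP-D3(BJ)/def2-SVP in the gas phase. The final entry is a -47.1 kcal/mol reaction energy between the separate, relaxed molecules of the two sides, in electronic energy at PBE0-D3(BJ)/def2-SVP//B3LYP-D3(BJ)/def2-SVP in the gas phase.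

Now back to the barrier. How far does each single point stand from the geometry's own level? Go through them in the same order. For the first one, going from B3LYP-D3(BJ)/def2-SVP to B3LYP/6-31G(d)//B3LYP-D3(BJ)/def2-SVP, in electronic energy in the gas phase, raises the barrier, counted from the separated molecules, by 12.9 kcal/mol. For the second, going from B3LYP-D3(BJ)/def2-SVP to B3LYP-D3(BJ)/6-31G(d)//B3LYP-D3(BJ)/def2-SVP, in electronic energy in the gas phase, moves the barrier, counted from the separated molecules, by 0.1 kcal/mol: the two values count as about the same. Turn to the third, and going from B3LYP-D3(BJ)/def2-SVP to M06-2X/6-31G(d)//B3LYP-D3(BJ)/def2-SVP, in electronic energy in the gas phase, raises the barrier, counted from the separated molecules, by 3.9 kcal/mol. With the fourth, going from B3LYP-D3(BJ)/def2-SVP to M06-2X/def2-TZVP//B3LYP-D3(BJ)/def2-SVP, in electronic energy in the gas phase, raises the barrier, counted from the separated molecules, by 7.7 kcal/mol. And for the final one, going from B3LYP-D3(BJ)/def2-SVP to PBE0-D3(BJ)/def2-SVP//B3LYP-D3(BJ)/def2-SVP, in electronic energy in the gas phase, lowers the barrier, counted from the separated molecules, by 1.4 kcal/mol.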